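What could the forecaster see? Only the drawn structures, the list of bonds that change, and the question. It saw no energy, no length, no bond order. I start from the same place.

The reactant is `O=C1C[NH:5][CH:1]1[N:4]=[C:7]=O`. A ring of four atoms holds the ketone, a methylene group, N5 and C1. C1 carries the isocyanate group through N4, and C7 is the isocyanate carbon. The product is `O=C1C[NH:5][C:7](=O)[N:4]=[CH:1]1`, a ring of six atoms. I read the change off the drawing. N5-C7 forms. N5-C1 breaks. C7-N4 drops to a single bond. C1-N4 rises to a double bond. N5 moves from C1 to C7, and the reacting atoms N5, C1, N4 and C7 make a ring of four atoms at the transition state.

Now the forecast. The forecaster reasoned that C7 would take up the lone pair on N5 readily. It reasoned that the attack should be prepared by the connectivity, since the isocyanate group hangs on the carbon that bears N5. Opening the small ring was expected to help, and the new imine next to the ketone was expected to steady the product and partly the passage too. Against that, the forecaster thought the tight four-atom passage would cost something, and that N5 would give up part of its old bond while the new one was still weak. Weighing these, it guessed a barrier that should be easy enough to cross. For the geometry, the forecaster pictured N5 near the midpoint of its transfer, with the old bond expected to be clearly stretched and the new one expected to be a little more advanced. It concluded that the transition state should be central.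

Now the calculation. I take the geometry before anything else. What is the new bond like at the saddle point? The optimised structure has N5-C7 at 1.59 Å at the transition state. On that distance, the forecast of 1.88 Å for N5-C7 came out 0.29 Å too long. Then the old bond. It starts with N5-C1 at 1.47 Å at the reactant end of the path, and the saddle point shows N5-C1 at 1.87 Å at the transition state. The forecast of 1.98 Å for N5-C1 came out 0.11 Å too long, which counts as a hit.

How far has each bond come? A convention is needed here: charges are IAO charges and bond orders are Wiberg bond orders in the IAO basis, at B3LYP-D3(BJ)/def2-SVP. By that count, N5-C7 has covered 63% of the way to its product bond order at the transition state, and N5-C1 has covered 44% of the way to its product bond order. For the pair, the two forming and breaking bonds have made 54% of their change in bond order on average. As to where the saddle point lies, the blind forecast that the transition state would be central holds: the saddle point is central.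

Last, the height. Another convention: the level is ωB97M-V/def2-TZVP//B3LYP-D3(BJ)/def2-SVP in the gas phase and the energies are given in electronic energy, unless something else is named; a barrier is counted from the minimum at the reactant end of the path. The climb comes out as a 38.5 kcal/mol barrier in electronic energy above the minimum at the reactant end of the path at ωB97M-V/def2-TZVP//B3LYP-D3(BJ)/def2-SVP in the gas phase. Against this number, the blind forecast of 26.0 kcal/mol for the barrier in electronic energy above the minimum at the reactant end of the path at ωB97M-V/def2-TZVP//B3LYP-D3(BJ)/def2-SVP in the gas phase came out 12.5 kcal/mol too low.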